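Which bonds must be made and broken in the step `[H]/[N:8]=[CH:1]\O.C/[CH:9]=[C:4](/C)[NH2:6]>>[H]/[N:6]=[C:4](\C)[CH:9](C)[CH:1](O)[NH2:8]`, and what do two kinds of calculation on one set of geometries give for its barrier?

A carbon-carbon bond forms, a hydrogen-nitrogen bond forms, a hydrogen-nitrogen bond breaks, a carbon-nitrogen single bond becomes a double bond, a carbon-carbon double bond becomes a single bond and a carbon-nitrogen double bond becomes a single bond: this step and the other members of its class, steps that start from two molecules, taken from a public data set and computed anew, share this pattern of bonds. In the steps of one class the same bonds change and the same ones share an atom; the members have at most 10 non-hydrogen atoms.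

C9-C1 and H6-N8 have to be made, and N6-H6 has to be broken. One partner is formimidic acid: C1 carries a hydrogen and a hydroxyl group and stands double-bonded to N8, which carries one hydrogen of its own. The other partner is an enamine: C9 carries a hydrogen and a methyl group and stands double-bonded to C4, and C4 carries a further methyl group and the amino nitrogen N6, whose two hydrogens include H6. C9 of the enamine is the carbon that attaches to C1 of the acid, and H6 leaves N6 for N8. C4-C9 drops to a single bond, C4-N6 rises to a double bond and C1-N8 drops to a single bond. At the saddle point the reacting atoms form a ring of six atoms. The product is one open chain: N6 is now an imine nitrogen with a single hydrogen, C9 bears C1 as a new neighbour, and C1 bears the hydroxyl group beside an amino group.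

Electronic energies in the gas phase, barriers from the separated molecules; both levels on geometries from B3LYP-D3(BJ)/def2-SVP. From B3LYP/def2-SVP to B3LYP-D3(BJ)/def2-SVP this step's barrier goes from 25.7 kcal/mol to 18.7 kcal/mol: by -7.0 kcal/mol. Over 34 steps of the class, computed alike, that change has a median of -7.0 kcal/mol; its middle eight tenths run from -7.8 kcal/mol to -5.3 kcal/mol: this step lies inside that span. For a next step computed alike expect the barrier at B3LYP-D3(BJ)/def2-SVP within 1.7 kcal/mol of its barrier at B3LYP/def2-SVP plus the class's median: it held in eight of ten or more of these steps. If nothing is added, this step's barrier at B3LYP/def2-SVP is 7.0 kcal/mol off the one at B3LYP-D3(BJ)/def2-SVP; adding the median gives 18.7 kcal/mol and leaves 0.0 kcal/mol: within the allowance. The 34 steps counted include this step.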